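`C[C:3]#[N+:1][S-:2].N#CC/[N:6]=[CH:5]/c1ccccc1`

C3-N6 and S2-C5 are the two bonds to make in `C[C:3]#[N+:1][S-:2].N#CC/[N:6]=[CH:5]/c1ccccc1>>C[C:3]1=[N:1][S:2][C@H:5](c2ccccc2)[N:6]1CC#N`. Nothing is drawn as breaking outright, but the drawing does demand changes in two multiple bonds: N6-C5 drops to a single bond, and C3-N1 goes from a triple bond to a double bond. The step drawn here, read from left to right, is a 1,3-dipolar cycloaddition of a nitrile sulfide to an imine. Partner A is `C[C:3]#[N+:1][S-:2]`, which bears N1, S2 and C3, and partner B is `N#CC/[N:6]=[CH:5]/c1ccccc1`, which bears C5 and N6.

Look at what sits on the reacting atoms. C3 carries a methyl group, N1 holds the formal positive charge and S2 the formal negative one. C5 bears a phenyl group and one hydrogen, and N6 bears a methylene group with a cyano group on it. The product is a five-membered ring of two carbons, two nitrogens and one sulfur. Several things stay open from the drawing alone. How close are the reacting atoms at the transition state? How far has each new bond come by then? Does either partner hand electrons to the other? How high is the climb, and where does the step end?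

Start with the distances. At the transition state the calculation has lengths of 2.00 Å for C3-N6 and 2.76 Å for S2-C5 at the transition state. The finished ring then has a C3-N6 distance of 1.40 Å at the product end of the path and an S2-C5 distance of 1.87 Å.

Next, the progress of each bond. The bond orders are of Wiberg's kind, in the IAO basis and the charges are IAO charges, at B3LYP-D3(BJ)/def2-SVP. Measured that way, C3-N6 has made 33% of its change in bond order at the transition state, and S2-C5 has made 25% of its change in bond order. The two drawn multiple bonds show C3-N1 with a bond order of 2.17 and N6-C5 with a bond order of 1.58. The saddle point is early, with a synchronicity of 0.85 at the transition state.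

Now the electrons: the partners carry a net charge of -0.01 e on partner A at the transition state and a net charge of 0.01 e on partner B at the transition state. On the orbital side, the gap from the HOMO of partner A to the LUMO of partner B at B3LYP-D3(BJ)/def2-SVP, 3.9 eV, is smaller than the gap from the HOMO of partner B to the LUMO of partner A at B3LYP-D3(BJ)/def2-SVP, 6.9 eV.

That leaves the energy. Energies are given in free energy (low modes after Grimme, 1 M) at ωB97M-V/def2-TZVP//B3LYP-D3(BJ)/def2-SVP in the gas phase, unless something else is named, and a barrier is counted from the separated molecules. The calculation puts the step at a 13.5 kcal/mol barrier in free energy (low modes after Grimme, 1 M) above the separated molecules at ωB97M-V/def2-TZVP//B3LYP-D3(BJ)/def2-SVP in the gas phase. What does bending each partner into shape cost? The electronic distortion energy of partner B at B3LYP-D3(BJ)/def2-SVP in the gas phase, 4.0 kcal/mol, is smaller than that of partner A, 18.2 kcal/mol. The bent partners then meet with an electronic interaction energy of -25.8 kcal/mol between the two distorted partners at the transition state at B3LYP-D3(BJ)/def2-SVP in the gas phase. The step closes with a -28.8 kcal/mol reaction energy in free energy (low modes after Grimme, 1 M) between the separate, relaxed molecules of the two sides at ωB97M-V/def2-TZVP//B3LYP-D3(BJ)/def2-SVP in the gas phase.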